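What has to change in `C[C:6]1=[CH:2][CH2:7][CH2:12][CH:3]=[C:11]1C=O.C[C:1]#[C:5]C>>C[c:6]1[cH:2][cH:7][cH:12][cH:3][c:11]1C=O.C/[CH:1]=[CH:5]\C`, and how far apart do two kinds of calculation place its barrier?

The bonds to make are H7-C1 and H12-C5, and the bonds to break are C7-H7 and C12-H12. As drawn, from left to right, this step is a transfer of two hydrogens from a cyclohexadiene to an alkyne, drawn as one step.

Take the left-hand molecule first. Its ring has six carbons, in the order C6, C2, C7, C12, C3, C11. C6-C2 and C3-C11 are drawn double, and C7 and C12 are saturated, each bearing two hydrogens: H7 is one of those on C7, and H12 is one of those on C12. A methyl group stands on C6 and an aldehyde group on C11, two neighbouring ring carbons. In the partner, C1 and C5 share a triple bond, and each bears one methyl group.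

On the right, the ring is a benzene ring, with one hydrogen on each of C7 and C12. C1-C5 is now a double bond; C1 bears the former H7, C5 bears the former H12, and the two methyl groups lie cis across it.

Geometries from B3LYP-D3(BJ)/def2-SVP; on them electronic energies in the gas phase, barriers from the separated molecules. +10.9 kcal/mol: by so much this step's barrier moves from B3LYP-D3(BJ)/def2-SVP, 27.0 kcal/mol, to ωB97M-V/def2-TZVP, 37.9 kcal/mol. In its class the 46 steps computed alike have a median move of +11.0 kcal/mol; eight of ten are found in the span from +10.8 kcal/mol to +11.4 kcal/mol: this step lies inside that span. The ωB97M-V/def2-TZVP barrier of a next step computed alike is estimated from its B3LYP-D3(BJ)/def2-SVP barrier by adding the class's median, and 0.4 kcal/mol is the allowance: eight of ten or more of the steps counted came within the allowance. For this step the sum of 27.0 kcal/mol and the median is 38.0 kcal/mol; the barrier at ωB97M-V/def2-TZVP is 37.9 kcal/mol, 0.1 kcal/mol away, within the allowance; without the median the distance is 10.9 kcal/mol. This step is itself among the 46 steps counted.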